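`C[C:8]#[N+:7][O-:3].O=C1C=CC(=O)[CH:4]=[C:5]1Br`

The bonds of this reaction change in a ring of five atoms: C8, N7, O3, C4 and C5. Three of them come from `C[C:8]#[N+:7][O-:3]`, an open chain of carbon, nitrogen and oxygen. C8 carries a methyl group and is triply bonded to N7, which bears a formal positive charge; N7 is singly bonded to O3, which bears a formal negative charge. The other two atoms come from `O=C1C=CC(=O)[CH:4]=[C:5]1Br`, a bromoquinone: a six-membered carbon ring with two carbonyl groups para to each other and two carbon-carbon double bonds. C4 and C5 are the ends of one of these double bonds. C5 carries the bromine atom and is bonded to one carbonyl carbon; C4 carries a hydrogen atom and is bonded to the other carbonyl carbon. The second double bond of the ring lies between two carbons that each carry a hydrogen atom, and it stays as drawn. In one step, the new bond C8-C5 forms at the bromine-bearing carbon and the new bond O3-C4 forms at the hydrogen-bearing carbon, so the five atoms close into a ring. C8-N7 goes from a triple bond to a double bond, and C5-C4 drops to a single bond. The product is `C[C:8]1=[N:7][O:3][C@@H:4]2C(=O)C=CC(=O)[C@:5]12Br`, a five-membered ring fused to the six-membered ring along C5-C4. The methyl group stays on C8, which is now double-bonded to N7. O3 now links N7 to C4. The bromine atom stays on C5, which is now bonded to C8, C4, a carbonyl carbon and bromine. C4 keeps its hydrogen atom. Both carbonyl groups remain in the six-membered ring, on either side of its remaining carbon-carbon double bond. A card of this reaction's class is counted over 54 reactions that we have computed ourselves, each with a path that joins its two ends; each is, as drawn, a 1,3-dipolar cycloaddition of a nitrile oxide to an alkene; all of them pair a nitrile oxide with a doubly activated cyclic alkene; the same holds of this reaction, which is not one of them. A barrier counts from the separated molecules; all energies are electronic, at ωB97M-V/def2-TZVP//B3LYP-D3(BJ)/def2-SVP in the gas phase. The card's median barrier, 7.4 kcal/mol, serves as the estimate for this reaction; eight of ten of the card's barriers lie between 5.1 kcal/mol and 12.6 kcal/mol. As an estimate for a member left out, the median of the others has a mean absolute error of 2.3 kcal/mol; for 56% of the members it lies within two kcal/mol. This reaction's barrier from the calculation itself is 9.5 kcal/mol. That lies inside the span of the card's middle eight tenths. The estimate came out 2.1 kcal/mol too low, a miss about as large as the card's mean error of 2.3 kcal/mol. At the saddle point, C8-C5: between 2.11 Å and 2.24 Å in eight of ten of the card's reactions, 2.16 Å in their median, which is the estimate, 2.14 Å in the calculation, 0.02 Å apart; O3-C4: between 2.20 Å and 2.38 Å in eight of ten of the card's reactions, 2.29 Å in their median, which is the estimate, 2.15 Å in the calculation, 0.14 Å apart. The estimate makes O3-C4 the longer of the two forming bonds; in the calculation they are equally long to within 0.03 Å. By how far its bonds have changed, this is an early transition state.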